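At the reactant end of the path the bonds are those drawn on the left-hand side of `C[O-:7].C#CC[N+:2](C)(C)[CH3:6]>>C[O:7][CH3:6].C#CC[N:2](C)C`. The anion `C[O-:7]` carries its formal negative charge on O7, and O7 is bonded to one methyl carbon. The cation `C#CC[N+:2](C)(C)[CH3:6]` carries its formal positive charge on N2, which has four carbon neighbours: C6, two further methyl carbons, and a methylene carbon attached to a carbon-carbon triple bond. Of the three methyl groups on N2, the one with C6 is the group that changes partner in the reaction as drawn. On the right-hand side C6 is bonded to O7 in `C[O:7][CH3:6]`, and N2 has three carbon neighbours in the neutral `C#CC[N:2](C)C`.

Two bonds change: O7-C6 forms and C6-N2 breaks. C6 has three hydrogens on both sides, and its one heavy neighbour is N2 on the left and O7 on the right. O7 has one carbon neighbour on the left and two on the right. The two unlabelled methyl groups and the methylene carbon stay bonded to N2 on both sides, and the carbon-carbon triple bond is the same on both sides. The left-hand side holds one negative and one positive formal charge, and both species on the right-hand side are neutral.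

The step drawn here, read from left to right, is a bimolecular nucleophilic substitution at an onium salt by an anion.

The structures fix which bonds change; the height of the path they leave open. The atoms to watch along it are O7, C6 and N2. Unless something else is named, an energy here is an electronic energy at B3LYP-D3(BJ)/ma-def2-SVP (with p functions on hydrogen) in a conductor-like polarizable continuum model of acetonitrile and a barrier is counted from the complex of the two partners; the geometries were optimised in that medium too. Bond orders are Wiberg bond orders in the IAO basis and charges are IAO charges. The path has a single stage. In the calculation, at 3% of the stretch of the path in which the bonds change, the electronic energy at B3LYP-D3(BJ)/ma-def2-SVP (with p functions on hydrogen) in a conductor-like polarizable continuum model of acetonitrile is 10.0 kcal/mol above the complex of the two partners, with O7-C6 at 2.45 Å (bond order 0.05), C6-N2 at 1.52 Å (0.88).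

Where along the stretch does the transition state lie? 44% of the stretch of the path in which the bonds change lies before the transition state. How high does it stand? The calculation gives a barrier that comes to 20.5 kcal/mol above the complex of the two partners, in electronic energy at B3LYP-D3(BJ)/ma-def2-SVP (with p functions on hydrogen) in a conductor-like polarizable continuum model of acetonitrile. Right beside it stands a barrier that comes to 22.2 kcal/mol above the complex of the two partners, in electronic energy at ωB97M-V/def2-TZVP//B3LYP-D3(BJ)/ma-def2-SVP (with p functions on hydrogen) in a conductor-like polarizable continuum model of acetonitrile.

How far through their change in bond order do O7-C6 and C6-N2 stand there? At the transition state the two forming and breaking bonds stand, on average, at 41% of their change in bond order; under 40% counts as early and over 60% as late, so it is central; the per cent of the stretch measures something else, the place on the way.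

The next atom to look at is C6, with its bonds to O7 and N2. Then, on the computed path, at 75% of the stretch of the path in which the bonds change, the electronic energy at B3LYP-D3(BJ)/ma-def2-SVP (with p functions on hydrogen) in a conductor-like polarizable continuum model of acetonitrile is 6.9 kcal/mol above the complex of the two partners, with O7-C6 at 1.71 Å (bond order 0.74), C6-N2 at 2.19 Å (0.17). The path goes on beyond the point at 75% of that stretch: the energy there is still 25.7 kcal/mol above the minimum at the product end of the path. The calculation returns a reaction energy of -18.8 kcal/mol between the minima at the two ends of the path, in electronic energy at B3LYP-D3(BJ)/ma-def2-SVP (with p functions on hydrogen) in a conductor-like polarizable continuum model of acetonitrile.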